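`C[Si](C)(C)O[C@H:3]1[CH2:9][CH:4]=[N:5]1`

A trimethylsilyloxy group sits on C3, one of the atoms that react in `C[Si](C)(C)O[C@H:3]1[CH2:9][CH:4]=[N:5]1>>C[Si](C)(C)O/[CH:3]=[N:5]/[CH:4]=[CH2:9]`. As drawn, from left to right, this step is a four-electron ring opening of a 1-azetine.

What is the reactant? It is one molecule with a four-membered ring of three carbons and one nitrogen, linked in the sequence C3, C9, C4, N5 and back to C3.

What sits on each ring atom? C3 bears the oxygen of the silyloxy group and one hydrogen, and it is joined to both C9 and N5; as drawn, it is a stereocentre. C9 is a methylene carbon with two hydrogens and no substituent. C4 bears one hydrogen and a double bond to N5. N5 bears no hydrogen and no substituent, and its bond to C3 is drawn single.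

What happens to the silyloxy group? Its oxygen stays on C3, its silicon keeps all three methyl groups, and none of its bonds stands among those that change.

Which bonds of the ring change? C9-C3 breaks, and it is the one bond lost. No bond forms between atoms that are unlinked in the reactant. C4-N5 drops to a single bond. Each hydrogen stays on its carbon.

What is new in the product? `[CH2:9]=[CH:4]/[N:5]=[CH:3]/O[Si](C)(C)C` has no ring: it is an open chain. C9-C4 rises to a double bond. C9 is now a methylene end. N5-C3 rises to a double bond. C3 now bears the silyloxy group and one hydrogen, and it is no stereocentre. The silyloxy group and C4 are drawn on opposite sides of N5-C3. N5 stands between the two double bonds, still with no substituent.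

B3LYP-D3(BJ)/def2-SVP for energies, geometries and harmonic frequencies alike, an ideal gas at 298.15 K and 1 atm; in this class one molecule passes through the saddle point, and barriers count from the reactant at its lowest located minimum. From electronic to Gibbs free energy a barrier adds three changes: zero-point energy, thermal enthalpy, and entropy times minus the temperature.

In electronic energy 20.3 kcal/mol, in free energy 19.9 kcal/mol: this reaction's correction comes to -0.4 kcal/mol. Four in five of 329 counted reactions of the class show a correction from -2.4 kcal/mol to -1.1 kcal/mol, median -1.6 kcal/mol; here it lies over that range.

Taking 1.6 kcal/mol off the electronic barrier of each of these reactions gave the one in free energy to within 0.8 kcal/mol in at least four cases in five: the margin to keep. What the median correction gives here, 18.7 kcal/mol, misses the computed 19.9 kcal/mol by 1.2 kcal/mol: outside the margin.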